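Take the reaction as drawn, here for the bromo member: `Br[C:9]([CH:2]=[CH2:5])=[CH2:4].O=[N+]([O-])/[CH:6]=[CH:3]/C(F)(F)F>>O=[N+]([O-])[C@H:6]1[CH2:5][CH:2]=[C:9](Br)[CH2:4][C@@H:3]1C(F)(F)F`. You have a diene and a dienophile, and two bonds form, C5-C6 and C4-C3. Which groups sit on the reacting atoms? On the dienophile `O=[N+]([O-])/[CH:6]=[CH:3]/C(F)(F)F`, C6 carries a nitro group and C3 carries a trifluoromethyl group. C9 forms no new bond, and it carries the bromine. It stands next to C4, where a new bond forms. Now change one thing: swap the bromine on C9 for a methyl group, and you have the diene `C=CC(=C)C`.

What would you expect from that swap? A forecaster reasoned that the effect would be electronic and would act through C9 onto C4. It reasoned that a methyl group should donate weakly and raise the filled frontier orbital of the diene. It judged that bromine would withdraw inductively and would leave the diene less nucleophilic. The forecaster expected the methyl member to have the lower barrier. It guessed a size for the gap as well.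

Now to the calculation. The setting, unless another is named: electronic energy, ωB97M-V/def2-TZVP//B3LYP-D3(BJ)/def2-SVP, the gas phase, with a barrier measured from the separated molecules. The two barriers: the blind forecast that the methyl member would have the lower barrier holds: the barrier in electronic energy above the separated molecules at ωB97M-V/def2-TZVP//B3LYP-D3(BJ)/def2-SVP in the gas phase for the methyl member, 11.1 kcal/mol, is lower than that for the bromo member, 12.7 kcal/mol. The blind forecast of 2.0 kcal/mol for the gap by which the methyl member would lie below the other, both barriers taken in electronic energy above the separated molecules at ωB97M-V/def2-TZVP//B3LYP-D3(BJ)/def2-SVP in the gas phase, came out 0.4 kcal/mol too large, which counts as a hit. Stated from one member to the other, the barrier in electronic energy above the separated molecules at ωB97M-V/def2-TZVP//B3LYP-D3(BJ)/def2-SVP in the gas phase of the bromo member lies 1.6 kcal/mol above that of the methyl member.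

Take the transition states next. C4 is bonded directly to C9, the carbon that carries the group. The bond to ask about is C4-C3, and then C5-C6. How long are they? In the optimised structures, C4-C3 at the transition state of the bromo member, 2.21 Å, is shorter than C5-C6, 2.40 Å; C4-C3 at the transition state of the methyl member, 2.19 Å, is shorter than C5-C6, 2.42 Å.

What else can you compare? The bond orders are of Wiberg's kind, in the IAO basis, at B3LYP-D3(BJ)/def2-SVP. Side by side, the two members are about the same in the C5-C6 distance, the C4-C3 distance, the mean share of their change in bond order that the two forming bonds have made and the synchronicity, all at the transition state. And the position on the path? The transition state is early in both members.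

Where does the step end? The bromo product is the ring `O=[N+]([O-])[C@H:6]1[CH2:5][CH:2]=[C:9](Br)[CH2:4][C@@H:3]1C(F)(F)F`. In that ring C2-C9 rises to a double bond and C6-C3, C2-C5 and C4-C9 drop to single bonds. For the two members, the reaction energy in electronic energy between the separate, relaxed molecules of the two sides at ωB97M-V/def2-TZVP//B3LYP-D3(BJ)/def2-SVP in the gas phase for the methyl member, -55.7 kcal/mol, and that for the bromo member, -55.2 kcal/mol, are about the same.

Finally, take the method that gave the geometries: the barrier in electronic energy above the separated molecules at B3LYP-D3(BJ)/def2-SVP in the gas phase for the bromo member, 5.0 kcal/mol, is higher than that for the methyl member, 3.1 kcal/mol.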